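Notes to self on the elimination of `CS[C:6](=[S:1])[O:7][CH2:2][CH2:3]OC(C)=O`. Start from what is drawn. C6 carries a methylthio group, the doubly bonded sulfur S1 and the oxygen O7. O7 is tied to the methylene carbon C2, and C2 to C3. C3 bears an acetoxy group and the hydrogen H3. The products are `CS[C:6]([SH:1])=[O:7]` and `CC(=O)O[CH:3]=[CH2:2]`. To get there, H3-S1 forms, H3-C3 breaks and C2-O7 breaks. C3-C2 rises to a double bond, O7-C6 rises to a double bond, and C6-S1 drops to a single bond. At the transition state the reacting atoms form a ring of six atoms.

Now the expectation from the structures alone. The forecaster pictured a cyclic hydrogen transfer in which charges would stay small. The forecaster reasoned that the acetoxy group on C3 would make H3 easier to remove. It reasoned that the same group would work against positive character at C2, so that the two effects should cancel. The barrier was therefore expected to sit in the usual range for eliminations of this type, or just under it. For the reaction energy, the forecaster argued that trading the carbon-sulfur double bond for a carbon-oxygen double bond would pay for the bonds given up. The vinyl ester was expected to add some stabilisation, and the step was expected to release energy.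

Convention for everything below: unless something else is named, an energy here is an electronic energy at ωB97M-V/def2-TZVP on geometries from B3LYP-D3(BJ)/def2-SVP in the gas phase, and a barrier is counted from the reactant at its lowest located minimum. For this saddle point the calculation finds a 49.2 kcal/mol barrier in electronic energy above the reactant at its lowest located minimum at ωB97M-V/def2-TZVP//B3LYP-D3(BJ)/def2-SVP in the gas phase. On the height of the climb, the blind forecast of 32.0 kcal/mol for the barrier in electronic energy above the reactant at its lowest located minimum at ωB97M-V/def2-TZVP//B3LYP-D3(BJ)/def2-SVP in the gas phase was 17.2 kcal/mol too low. Between the two sides there is an 11.5 kcal/mol reaction energy in electronic energy between the separate, relaxed molecules of the two sides at ωB97M-V/def2-TZVP//B3LYP-D3(BJ)/def2-SVP in the gas phase. The blind forecast of -4.0 kcal/mol for the reaction energy in electronic energy between the separate, relaxed molecules of the two sides at ωB97M-V/def2-TZVP//B3LYP-D3(BJ)/def2-SVP in the gas phase was 15.5 kcal/mol too low.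

Next, the kind of energy. Zero-point energy is the vibrational energy that a molecule keeps even in its lowest vibrational state. With it included one gets a 44.4 kcal/mol barrier in electronic energy with zero-point energy above the reactant at its lowest located minimum at ωB97M-V/def2-TZVP//B3LYP-D3(BJ)/def2-SVP in the gas phase. The enthalpy version is a 44.3 kcal/mol barrier in enthalpy above the reactant at its lowest located minimum at ωB97M-V/def2-TZVP//B3LYP-D3(BJ)/def2-SVP in the gas phase. Then comes a 45.0 kcal/mol barrier in free energy (harmonic, 1 atm) above the reactant at its lowest located minimum at ωB97M-V/def2-TZVP//B3LYP-D3(BJ)/def2-SVP in the gas phase. With the other treatment of the low modes and the other standard state, the same saddle point has a 44.8 kcal/mol barrier in free energy (low modes after Grimme, 1 M) above the reactant at its lowest located minimum at ωB97M-V/def2-TZVP//B3LYP-D3(BJ)/def2-SVP in the gas phase.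

Then the level of theory: keeping the structures of the saddle point and of the minima on both sides as B3LYP-D3(BJ)/def2-SVP gave them, the barrier in electronic energy above the reactant at its lowest located minimum in the gas phase is 42.7 kcal/mol at B3LYP-D3(BJ)/def2-SVP, 44.1 kcal/mol at B3LYP-D3(BJ)/6-31G(d), 50.9 kcal/mol at M06-2X/def2-TZVP, 45.5 kcal/mol at PBE0-D3(BJ)/def2-SVP and 49.2 kcal/mol at ωB97M-V/def2-TZVP. Against the geometry's own level, in electronic energy in the gas phase, the change from B3LYP-D3(BJ)/def2-SVP to M06-2X/def2-TZVP//B3LYP-D3(BJ)/def2-SVP raises the barrier, counted from the reactant at its lowest located minimum, by 8.2 kcal/mol. Likewise, in electronic energy in the gas phase, the change from B3LYP-D3(BJ)/def2-SVP to PBE0-D3(BJ)/def2-SVP//B3LYP-D3(BJ)/def2-SVP raises the barrier, counted from the reactant at its lowest located minimum, by 2.8 kcal/mol.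

Solvent models close the notes. For acetonitrile, going from the gas phase to the SMD (solvation model based on density) continuum model of acetonitrile at B3LYP-D3(BJ)/def2-SVP, in electronic energy, moves the barrier, counted from the reactant at its lowest located minimum, by 0.1 kcal/mol, which counts as about the same. For toluene, going from the gas phase to the SMD (solvation model based on density) continuum model of toluene at B3LYP-D3(BJ)/def2-SVP, in electronic energy, moves the barrier, counted from the reactant at its lowest located minimum, by 0.2 kcal/mol, which counts as about the same.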